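`C/[C:6](CC#N)=[S+:2]\[O-:8].c1coc([C:1]#[CH:7])n1`

C6-C1 and O8-C7 have to be made in `C/[C:6](CC#N)=[S+:2]\[O-:8].c1coc([C:1]#[CH:7])n1>>C[C@:6]1(CC#N)[S:2][O:8][CH:7]=[C:1]1c1ncco1`, and no bond has to be broken outright. The step drawn here, read from left to right, is a 1,3-dipolar cycloaddition of a sulfine (a thiocarbonyl oxide) to an alkyne.

Take the sulfine partner. C6 carries a methyl group and a cyanomethyl group, which is a methylene with the cyano group on it, and C6 is double-bonded to S2. S2 has a formal plus charge and a single bond to O8, and O8 has a formal minus charge.

The other partner is a terminal alkyne. C1 and C7 are joined by a triple bond, and C7 carries one hydrogen. C1 carries an oxazole, a ring of five atoms with one oxygen and one nitrogen, attached through the ring carbon that stands between those two heteroatoms.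

The pairing of the ends is fixed by the drawing: C6 bonds to C1, the alkyne carbon with the oxazole on it, and O8 bonds to C7, the alkyne carbon with the hydrogen on it. S2 gains no new partner. C6-S2 drops to a single bond, and C1-C7 drops to a double bond. S2-O8 is drawn as a single bond on both sides, while the formal charges on S2 and O8 are absent from the product as drawn. At the saddle point, the reacting atoms C6, S2, O8, C7 and C1 form a ring of five atoms.

What is new in the product is a neutral five-membered ring containing sulfur and oxygen, with a carbon-carbon double bond in it. C6 is now a stereocentre, drawn with a defined configuration, and bears the methyl group, the cyanomethyl group, S2 and C1. The cyano group and the oxazole are drawn unchanged.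

Counted from the separated molecules; in this class two molecules meet at the saddle point; all at B3LYP-D3(BJ)/def2-SVP, geometries and harmonic frequencies too, as ideal gases at 298.15 K and 1 atm each. From electronic to Gibbs free energy a barrier adds three changes: zero-point energy, thermal enthalpy, and entropy times minus the temperature. The barrier goes from 8.6 kcal/mol in electronic energy to 22.9 kcal/mol in free energy: by +14.3 kcal/mol. The entropy term alone comes to +13.9 kcal/mol: at the saddle point two molecules move as one unit, and free motion has turned into vibration. Over 615 counted reactions of the class: a median of +13.8 kcal/mol, +12.6 kcal/mol to +15.3 kcal/mol for four in five; here it lies inside that range. Adding 13.8 kcal/mol to the electronic barrier of each of these reactions gave the one in free energy to within 1.5 kcal/mol in at least four cases in five: the margin to keep. This reaction's own sum, 22.4 kcal/mol, misses the computed 22.9 kcal/mol by 0.5 kcal/mol: inside the margin. Oxidised sulfur needs a larger basis than def2-SVP. With the geometries unchanged, a better level, ωB97M-V/def2-TZVP, gives this step an electronic barrier of 19.7 kcal/mol.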